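In `C[C:3]#[N+:5][S-:1].O=C/[CH:9]=[CH:2]/c1ccco1>>C[C:3]1=[N:5][S:1][C@@H:2](c2ccco2)[C@@H:9]1C=O` you have two bonds to make, C3-C9 and S1-C2, and two existing bonds to change, C3-N5 and C9-C2. As drawn, from left to right, this step is a 1,3-dipolar cycloaddition of a nitrile sulfide to an alkene.

What is the first molecule? Count its heavy atoms and you get four, in a chain of carbon, carbon, nitrogen and sulfur. A methyl group sits on C3, C3 is triple-bonded to N5, and N5 is singly bonded to S1. The formal charges are drawn as plus on N5 and minus on S1. The two ends that react are C3 and S1, with N5 between them.

And the second molecule? Its double bond is C9-C2, with one hydrogen on each of those carbons. C9 carries an aldehyde group. C2 carries a furan ring, joined through the ring carbon next to the ring oxygen. The aldehyde group and the furan ring stand trans across C9-C2 as drawn.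

Which end goes to which? C3 bonds to C9, the carbon with the aldehyde group, and S1 bonds to C2, the carbon with the furan ring. What happens to the old bonds? C3-N5 drops to a double bond, and C9-C2 drops to a single bond.

What is new in the product? You now have a five-membered ring of C3, N5, S1, C2 and C9, and the formal charges are gone. C2 bears S1, a hydrogen and the furan ring, C9 bears C3, a hydrogen and the aldehyde group, and both are drawn as defined stereocentres.

On geometries from B3LYP-D3(BJ)/def2-SVP throughout: electronic energies in the gas phase, with barriers from the complex of the two partners. From the separated molecules this step's barrier at B3LYP-D3(BJ)/def2-SVP reads 0.4 kcal/mol; they first bind to a complex 10.6 kcal/mol below them, and from that complex the barriers here are counted. The depth of the complex is no sharp number here: in a double-zeta basis close partners borrow each other's basis functions, and that lowers both the complex and the transition state by a few kcal/mol against the separated molecules. 11.0 kcal/mol at B3LYP-D3(BJ)/def2-SVP, 13.5 kcal/mol at ωB97M-V/def2-TZVP: this step's barrier moves by +2.5 kcal/mol between the two. Of its class 667 steps are computed alike: for them that move has a median of +2.8 kcal/mol, and eight of ten lie between +1.7 kcal/mol and +4.0 kcal/mol: this step lies inside that span. For a next step of this class computed alike: add the class's median to the barrier at B3LYP-D3(BJ)/def2-SVP and allow for 1.2 kcal/mol: in eight of ten or more of these steps the sum lay that near the barrier at ωB97M-V/def2-TZVP. For this step the sum is 13.8 kcal/mol and the barrier at ωB97M-V/def2-TZVP 13.5 kcal/mol: 0.3 kcal/mol apart, within the allowance; without the median added the miss is 2.5 kcal/mol; this step is itself among the 667 steps counted.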